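The forecaster thought of a four-centre fragmentation on seeing the structures. I start where it started. The reactant is `O=C(O)C(O)(O)CO`. With labels on the reacting atoms it reads `O=[C:4](O)[C:8](O)(O)[CH2:5][OH:6]`. I read the connections. C4 is the carboxyl carbon. C8 is its neighbour and bears two hydroxyl groups. C5 is the methylene carbon. O6 is the hydroxyl oxygen on C5. The products are `[CH2:5]=[C:8](O)O` and `O=[C:4](O)[OH:6]`. So I know what has to happen. C4-O6 forms. C8-C4 breaks. C5-O6 breaks. C8-C5 rises to a double bond. The reacting atoms make a ring of four atoms at the transition state.

Now the forecast, before any number. The forecaster reasoned that C4 would be a strongly electrophilic centre, since it carries a carbonyl oxygen and a hydroxyl group. It reasoned that the lone pair of O6 would be welcome there. The forecaster thought that the two hydroxyl groups on C8 would stabilise the electron pair left when the carbon-carbon bond is cut. That pair was expected to flow toward C5 as O6 departs. The forecaster pictured a hydroxide-like migration to an acyl carbon. Even so, it expected a four-membered ring with two sigma bonds breaking to be awkward. On the barrier, it guessed a value that it thought usual for fragmentations of this sort. On geometry, the forecaster expected the new carbon-oxygen bond to be advanced, because it thought the acyl carbon so electrophilic. It expected the breaking carbon-carbon bond to be stretched, and it pictured the two distances as fairly symmetric. The forecaster argued that the trade of bonds should leave the reaction close to thermoneutral. From that, it expected a saddle point in the middle of the path.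

I commit to that and move to the calculation. Geometry comes before energy. I look at the new bond. The optimised saddle point has C4-O6 measuring 1.53 Å at the transition state. On this distance, the forecast of 1.85 Å for C4-O6 is 0.32 Å longer than the calculated value. Next, the carbon-carbon bond that is cut. I need its starting value, and the reactant minimum has C8-C4 measuring 1.54 Å at the reactant end of the path. At the saddle point I find C8-C4 measuring 1.78 Å at the transition state. The forecast of 2.10 Å for C8-C4 is 0.32 Å longer than the calculated value. The third bond of the ring completes the set, with C5-O6 measuring 1.98 Å.

Now the height. I need a convention for it: the level is M06-2X/def2-TZVP//B3LYP-D3(BJ)/def2-SVP in the gas phase and the energies are given in electronic energy, unless something else is named; a barrier is counted from the minimum at the reactant end of the path. The climb comes out as a barrier of 74.6 kcal/mol in electronic energy above the minimum at the reactant end of the path at M06-2X/def2-TZVP//B3LYP-D3(BJ)/def2-SVP in the gas phase. As for that height, the blind forecast of 52.0 kcal/mol for the barrier in electronic energy above the minimum at the reactant end of the path at M06-2X/def2-TZVP//B3LYP-D3(BJ)/def2-SVP in the gas phase lies 22.6 kcal/mol under the calculated value. The two ends of the path are linked by a -4.9 kcal/mol reaction energy in electronic energy between the minima at the two ends of the path at M06-2X/def2-TZVP//B3LYP-D3(BJ)/def2-SVP in the gas phase.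

What remains is where the saddle point lies on the path. I want bond orders for this question. A word on what they mean: bond orders are Wiberg bond orders in the IAO basis and charges are IAO charges, at B3LYP-D3(BJ)/def2-SVP. I take the bonds one by one. C4-O6 has made 65% of its change in bond order at the transition state. C8-C4 has made 39% of its change in bond order. C5-O6 has made 63% of its change in bond order. Across the set, the three forming and breaking bonds have made 55% of their change in bond order on average. Regarding the place of the transition state, the blind forecast that the transition state would be central holds: the saddle point is central.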